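Let us put both molecules on the board and simply read them: `O=C1CC[N+:8](=[CH2:3])[N-:1]1` and `FC(F)(F)C[C:5]#[CH:9]`. In the first, C3 is a methylene carbon double-bonded to N8, and N8 carries the positive charge inside the ring. N1 sits right next to N8 and carries the negative charge, and its other neighbour in the ring is the carbonyl carbon. In the second, C9 is the terminal alkyne carbon and still has its hydrogen, while C5 bears the trifluoroethyl group, a methylene with a trifluoromethyl group on it. That gives us two reacting ends on the ring partner and two different carbons on the alkyne, and they can pair up in two ways.

We write the first pairing as `O=C1CC[N+:8](=[CH2:3])[N-:1]1.FC(F)(F)C[C:5]#[CH:9]>>O=C1CC[N:8]2[CH2:3][C:5](CC(F)(F)F)=[CH:9][N:1]12`. Here C3-C5 forms and N1-C9 forms, and we call this the substituted carbon at carbon path. The second pairing is `O=C1CC[N+:8](=[CH2:3])[N-:1]1.FC(F)(F)C[C:5]#[CH:9]>>O=C1CC[N:8]2[CH2:3][CH:9]=[C:5](CC(F)(F)F)[N:1]12`. Here C3-C9 forms and N1-C5 forms, and we call this the substituted carbon at nitrogen path. On both, C3-N8 drops to a single bond and C5-C9 drops from a triple to a double bond.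

What might we look for before any numbers? The forecaster reasoned that C3 would be the electrophilic end and that N1 would be the nucleophilic end. It reasoned that the terminal carbon C9 would hold the larger share of the filled alkyne pi orbital. The forecaster expected that C9 would push into C3 and that N1 would close onto C5 somewhat later. It argued that positive character on the alkyne would be better placed on C5 than on a bare terminal carbon, and that the alkyl carbon on C5 could donate to it. The forecaster judged that the trifluoromethyl group would weaken that donation. It reasoned that C5 would rather approach the open methylene C3 than the ring-bound N1. The forecaster expected that the substituted carbon at nitrogen path would have the lower barrier.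

Unless something else is named, an energy here is an electronic energy at ωB97M-V/def2-TZVP on geometries from B3LYP-D3(BJ)/def2-SVP in the gas phase and a barrier is counted from the separated molecules. Taking the two barriers side by side, the blind forecast that the substituted carbon at nitrogen path would have the lower barrier holds: the barrier in electronic energy above the separated molecules at ωB97M-V/def2-TZVP//B3LYP-D3(BJ)/def2-SVP in the gas phase on the substituted carbon at carbon path, 9.2 kcal/mol, is higher than that on the substituted carbon at nitrogen path, 6.4 kcal/mol. The blind forecast of 2.0 kcal/mol for the gap by which the substituted carbon at nitrogen path would lie below the other, both barriers taken in electronic energy above the separated molecules at ωB97M-V/def2-TZVP//B3LYP-D3(BJ)/def2-SVP in the gas phase, came out 0.8 kcal/mol too small, which counts as a hit.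

Now we walk along each path to its saddle point and look at the bonds being made. On the substituted carbon at carbon path the optimised structure has 2.23 Å for C3-C5 and 2.21 Å for N1-C9 at the transition state of the substituted carbon at carbon path. Then we cross to the other pairing, where C3 and N1 have exchanged their alkyne partners. Here the saddle point shows 2.16 Å for C3-C9 and 2.37 Å for N1-C5 at the transition state of the substituted carbon at nitrogen path.

With both saddle points on the board, we can place them against each other. The substituted carbon at nitrogen path is favoured over the substituted carbon at carbon path, of the paths computed. Between the two, the barrier in electronic energy above the separated molecules at ωB97M-V/def2-TZVP//B3LYP-D3(BJ)/def2-SVP in the gas phase of the substituted carbon at nitrogen path lies 2.8 kcal/mol below that of the substituted carbon at carbon path.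

What distinguishes the two transition states? We take one question at a time. Bond orders are Wiberg bond orders in the IAO basis, at B3LYP-D3(BJ)/def2-SVP. How far have the forming bonds come? The mean share of their change in bond order that the two forming bonds have made at the transition state of the substituted carbon at carbon path, 29%, and that at the transition state of the substituted carbon at nitrogen path, 27%, are about the same. How evenly do they form? The synchronicity at the transition state of the substituted carbon at nitrogen path, 0.74, is smaller than that at the transition state of the substituted carbon at carbon path, 0.90. Where do the saddle points stand along the path? The transition state is early in both paths.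

We then look at the product end, `O=C1CCN2CC(CC(F)(F)F)=CN12` on one path and `O=C1CCN2CC=C(CC(F)(F)F)N12` on the other: the reaction energy in electronic energy between the separate, relaxed molecules of the two sides at ωB97M-V/def2-TZVP//B3LYP-D3(BJ)/def2-SVP in the gas phase on the substituted carbon at carbon path, -60.2 kcal/mol, and that on the substituted carbon at nitrogen path, -60.4 kcal/mol, are about the same. What do the barriers look like at the level that gave us the geometries? The barrier in electronic energy above the separated molecules at B3LYP-D3(BJ)/def2-SVP in the gas phase on the substituted carbon at nitrogen path, 0.9 kcal/mol, is lower than that on the substituted carbon at carbon path, 4.4 kcal/mol.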